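A sceptic starts with the drawing and nothing else. The step as drawn runs `CC(=O)[C:3](C)(C)[C:9](=O)[N-:6][Cl:7]>>CC(=O)[C:3](C)(C)[N:6]=[C:9]=O.[Cl-:7]`. C3 is a quaternary carbon: it bears two methyl groups, an acetyl group and C9. C9 is a carbonyl carbon joined to N6, and N6 carries the negative charge and Cl7. Comparing the two sides, C3-N6 forms, C3-C9 breaks, N6-Cl7 breaks, and C9-N6 rises to a double bond. The organic product is `CC(=O)C(C)(C)N=C=O`, and chlorine ends as `[Cl-]`. As drawn, from left to right, this step is a Hofmann rearrangement of an N-haloamide anion to an isocyanate and a halide ion.

None of this drawing tells what has to be known next. Does Cl7 depart on its own, with C3 moving only afterwards, or do both events share one saddle point? The saddle point has a single imaginary frequency of 442i cm-1, and the path runs in one stage.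

What do the three bonds look like at that point? The optimised structure has C3-N6 at 2.19 Å and C3-C9 at 1.82 Å and N6-Cl7 at 2.37 Å at the transition state. For comparison, the starting distances are C3-C9 measuring 1.57 Å at the reactant end of the path and N6-Cl7 measuring 1.81 Å, and the new bond finishes with C3-N6 measuring 1.45 Å at the product end of the path.

Distances between different pairs of atoms are poor yardsticks on their own, and a second one is needed: the charges are IAO charges and the bond orders are of Wiberg's kind, in the IAO basis, at B3LYP-D3(BJ)/ma-def2-SVP (with p functions on hydrogen). How far has each bond come? C3-N6 stands at 21% of its change in bond order at the transition state, C3-C9 stands at 44% of its change in bond order and N6-Cl7 stands at 61% of its change in bond order. Of the two breaking bonds, which keeps the greater bond order at the saddle point? The bond order of C3-C9 at the transition state, 0.49, is larger than that of N6-Cl7, 0.36. And the sequence along the path? Here along the path C3-N6 lags behind N6-Cl7.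

How much negative charge has reached the departing chlorine by then? The reactant has -0.13 e on Cl7 at the reactant end of the path, and the saddle point has -0.67 e on Cl7 at the transition state.

Where does this point lie between the two ends? On average the three forming and breaking bonds stand at 42% of their change in bond order. This is a central transition state.

Only now comes the question of height. Here the level is ωB97M-V/def2-TZVP//B3LYP-D3(BJ)/ma-def2-SVP (with p functions on hydrogen) in a conductor-like polarizable continuum model of water, energies are told in electronic energy and a barrier is measured from the minimum at the reactant end of the path, save where something else is named; the geometries were optimised in that medium too. Does the answer hang on the choice of functional? On the geometries optimised at B3LYP-D3(BJ)/ma-def2-SVP (with p functions on hydrogen), the saddle point's and those of the minima on both sides, the barrier in electronic energy above the minimum at the reactant end of the path in a conductor-like polarizable continuum model of water comes to 13.9 kcal/mol at B3LYP-D3(BJ)/ma-def2-SVP (with p functions on hydrogen), 15.0 kcal/mol at B3LYP-D3(BJ)/def2-TZVP, 22.2 kcal/mol at M06-2X/def2-TZVP, 19.2 kcal/mol at PBE0-D3(BJ)/def2-TZVP and 22.1 kcal/mol at ωB97M-V/def2-TZVP. What does the surrounding continuum do to the climb? Going from the gas phase to a conductor-like polarizable continuum model of water at B3LYP-D3(BJ)/ma-def2-SVP (with p functions on hydrogen), both on the geometries optimised in a conductor-like polarizable continuum model of water, in electronic energy, lowers the barrier, counted from the reactant at its lowest located minimum, by 4.1 kcal/mol. And where does the step end? The calculation places its end at a -38.3 kcal/mol reaction energy at ωB97M-V/def2-TZVP//B3LYP-D3(BJ)/ma-def2-SVP (with p functions on hydrogen) in a conductor-like polarizable continuum model of water, in electronic energy, between the minima at the two ends of the path.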